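In the nitrile imine `CC[C:8]#[N+:3][N-:2]C`, an ethyl group sits on C8 and a methyl group on N2, with N3 between them: C8 is triply bonded to N3, which carries the formal positive charge, and N2 carries the formal negative charge. In the alkyne `C[C:9]#[C:6]CO`, C9 bears a methyl group, C6 bears a hydroxymethyl group, and these two carbons share the triple bond. The product is the pyrazole `CC[c:8]1[n:3][n:2](C)[c:9](C)[c:6]1CO`. The step drawn here, read from left to right, is a 1,3-dipolar cycloaddition of a nitrile imine to an alkyne. Two new bonds join the molecules: C8-C6 forms between the carbon bearing the ethyl group and the alkyne carbon bearing the hydroxymethyl group, and N2-C9 forms between the methylated nitrogen and the alkyne carbon bearing the methyl group. As drawn, the two methyl groups stand on the neighbouring ring atoms N2 and C9, and the ethyl and hydroxymethyl groups on the neighbouring ring atoms C8 and C6. C8-N3, triple in the nitrile imine, and C6-C9, triple in the alkyne, are both bonds of the five-membered ring in the product. The formal charges on N3 and N2 are absent from the product, which is drawn neutral. Every structure stays as optimised in the gas phase; a solvent model changes the energy alone; one level serves throughout, B3LYP-D3(BJ)/def2-SVP, and the energies are electronic; a barrier is counted from the separated molecules. For this step a barrier of 4.3 kcal/mol in the gas phase stands beside one of 6.3 kcal/mol in a conductor-like polarizable continuum model of acetonitrile; that makes a shift of +2.0 kcal/mol. Across the 341 steps counted in this class, the median of the shifts is +2.1 kcal/mol, and +1.3 kcal/mol to +3.1 kcal/mol is the span of eight in ten; this step is one of the counted; it lies within that span. With a further step of the class in view, the class's rule gives that step's barrier in the conductor-like model of acetonitrile as the one in the gas phase plus 2.1 kcal/mol; the margin on that is 1.0 kcal/mol (so far does the span reach from its median); such a margin leaves the continuum model's own error aside. For the step at hand, 4.3 kcal/mol plus 2.1 kcal/mol gives 6.4 kcal/mol; computed in the conductor-like model of acetonitrile, the barrier is 6.3 kcal/mol, a distance of 0.1 kcal/mol, inside the margin; had nothing been added, 2.0 kcal/mol would lie between the two.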